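Groups on the reacting atoms, read off the drawing: `N/[C:9](O)=[C:2](\N)[C:7](=[O:3])[NH2:4]>>N[C:9](O)([C:2](N)=[C:7]=[O:3])[NH2:4]`. Its class: steps of two public data sets, computed anew, in which bonds between the same elements form, break and change their order in the same pattern. The reactant is a chain of three carbons with C2 in the middle, and C9 and C7 are each bonded to C2 and unbonded to each other. C9 carries an amino group and a hydroxyl group, and a carbon-carbon double bond joins it to C2. C2 carries a second amino group and the amide carbon C7. So the alkene has three heteroatom groups on it: two amino groups and a hydroxyl group. C7 is the carbonyl carbon of a primary amide, holding O3 as its doubly bonded oxygen and N4 as the amide nitrogen, with two hydrogens on N4. N4 stands two bonds away from C2.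

The amino group on C2, the amino group on C9 and the hydroxyl group stay where they are, and the two hydrogens stay on N4. The change centres on N4, which trades one carbon for another. C7-N4 breaks, and C9-N4 forms in the same step. C9-C2 drops to a single bond, and C7-C2 rises to a double bond. The carbon-oxygen bond at C7 is drawn double on both sides of the arrow. At the saddle point, four of the five labelled atoms form a ring, and C7-O3, a bond that changes only in its computed order, lies outside it. New in the product is a ketene unit: C7 now bears O3 and C2 by double bonds, and C9 is a saturated carbon bearing two amino groups, a hydroxyl group and C2.

Gas phase, electronic energies, barriers from the minimum at the reactant end of the path; the geometries come from B3LYP-D3(BJ)/def2-SVP. From B3LYP/def2-SVP to B3LYP-D3(BJ)/def2-SVP this step's barrier goes from 51.9 kcal/mol to 52.0 kcal/mol: by +0.1 kcal/mol. Eight of ten of the 181 steps of its class computed alike show a move between -1.1 kcal/mol and +0.1 kcal/mol, with a median of -0.4 kcal/mol: this step lies at the upper edge of that span. The class's median move, -0.4 kcal/mol, is small: what counts on a next step of this class computed alike is the allowance: the barrier at B3LYP/def2-SVP with the median added came within 0.7 kcal/mol of the barrier at B3LYP-D3(BJ)/def2-SVP in eight of ten or more of these steps. On this step itself 51.9 kcal/mol with the median added gives 51.5 kcal/mol, 0.5 kcal/mol from the 52.0 kcal/mol at B3LYP-D3(BJ)/def2-SVP: within that allowance; taken as it is, the barrier at B3LYP/def2-SVP misses that at B3LYP-D3(BJ)/def2-SVP by 0.1 kcal/mol; this step is itself among the 181 steps counted.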